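Question: in the step `CC(C)O[C:8]1=[C:2](C)[CH2:1][N:5]=[N:4][CH2:3]1>>CC(C)O[C:8]([C:2](C)=[CH2:1])=[CH2:3].[N:4]#[N:5]`, which bonds must be made and broken, and how high is the barrier?

Two bonds must break, C3-N4 and C1-N5, and none forms between atoms that stood apart. Four bonds change order instead: C3-C8, C2-C1 and N5-N4 gain bond order, and C8-C2 gives it up.

The structures show how these changes connect. The reactant `C[C:2]1=[C:8](OC(C)C)[CH2:3][N:4]=[N:5][CH2:1]1` is a six-membered ring, and walking round it gives C8, C2, C1, N5, N4 and C3, with C3 joined back to C8. It holds two double bonds, C8-C2 and N5-N4, which stand opposite each other in the ring, with the methylene carbon C1 between them on one side and the methylene carbon C3 on the other. C8 carries the isopropoxy group through its oxygen, and C2 carries a methyl group. N4 and N5 carry no substituent. C1 and C3 each carry two hydrogens on both sides of the step, and no bond to hydrogen changes. No bond to the isopropoxy oxygen or to the methyl group appears among the changes either.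

Now follow the electron-free bookkeeping of the drawing. Once C3-N4 and C1-N5 break, N4 and N5 stay bonded only to each other, so they leave as dinitrogen `[N:4]#[N:5]`, and N5-N4 rises to a triple bond. Four carbons remain as an open chain, C3, C8, C2 and C1 in that order. C3-C8 rises to a double bond, C2-C1 rises to a double bond, and C8-C2 drops to a single bond. The product is the diene `C=C(C)C(=C)OC(C)C`, with a methylene group at each end and the isopropoxy and methyl groups on its two inner carbons. One ring has become two separate molecules.

No structure was relaxed in a solvent: each number there rests on single points at the gas-phase geometries and is set against the gas phase; energies are electronic, at B3LYP-D3(BJ)/def2-SVP, the barrier counted from the minimum at the reactant end of the path; 0.5 kcal/mol or less counts as about the same. The calculation gives the loss of dinitrogen a barrier of 10.9 kcal/mol in the gas phase. For acetonitrile, the conductor-like model raises the barrier by 1.9 kcal/mol; SMD raises it by 2.5 kcal/mol. For toluene, the conductor-like model raises the barrier by 1.1 kcal/mol; SMD raises it by 1.5 kcal/mol. Of the two solvents in the conductor-like model, acetonitrile gives the higher barrier, by 0.8 kcal/mol. By charge is meant the IAO charge. The labelled atoms are the six ring atoms of the reactant as drawn, C1, C2, C3, C8, N4 and N5: at them C3-N4 and C1-N5 break, C3-C8 and C2-C1 rise to double bonds, N5-N4 rises to a triple bond, and C8-C2 drops to a single bond. At the transition state the labelled atoms bear about as much charge, signs aside, as at the reactant end of the path. Of every 100 steps computed alike whose labelled atoms bear about as much charge, signs aside, at the transition state, acetonitrile in the conductor-like model lowers the barrier in 51, leaves it about the same in 33 and raises it in 16: this step is one of the 16 with the higher barrier; in SMD acetonitrile raises this step's barrier.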